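In `Cl[C:9]1=[CH:6]C[CH:1]=[CH:7]1.N#C[C:8]#[CH:5]>>N#C[C:8]1=[CH:5][C@H:1]2C[C@@H:6]1[C:9](Cl)=[CH:7]2`, the bonds to be made are C6-C8 and C1-C5, and no bond has to be broken. The step drawn here, read from left to right, is a Diels-Alder reaction with an alkyne as the dienophile.

What is the diene? It is a five-membered carbon ring with one chlorine atom on it. A double bond joins C9 to C6, a second joins C7 to C1, and a single bond joins C9 to C7. One methylene carbon links C6 to C1 and closes the ring. The four diene carbons therefore run C6, C9, C7, C1, with C6 and C1 at the ends.

What sits at these atoms? C6, C7 and C1 each bear one hydrogen. The chlorine stands on C9, an inner carbon of the diene and the neighbour of the end carbon C6.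

What is the alkyne? It is a chain of two alkyne carbons with a cyano group on C8 and one hydrogen on C5.

Which pairs of atoms meet? C6, the diene end beside the chlorine-bearing carbon, bonds to C8, the alkyne carbon with the cyano group. C1 bonds to C5. At the saddle point the reacting atoms C6, C9, C7, C1, C5 and C8 form a ring of six atoms.

What happens to the other bonds? C9-C7 rises to a double bond. C6-C9 drops to a single bond. C7-C1 drops to a single bond. C8-C5 drops from a triple to a double bond.

What is new in the product? It is bicyclic: C1 and C6 are now bridgeheads, each with one hydrogen, and three bridges link them: the methylene carbon, the chlorine-bearing alkene unit of C9 and C7, and the cyano-bearing alkene unit of C8 and C5.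

Electronic energies in the gas phase, barriers from the separated molecules; both levels on geometries from B3LYP-D3(BJ)/def2-SVP. At B3LYP-D3(BJ)/def2-SVP this step's barrier is 11.3 kcal/mol, at ωB97M-V/def2-TZVP 16.8 kcal/mol: a move by +5.5 kcal/mol. Its class, 78 steps computed alike, has a median of +5.5 kcal/mol for that change, with eight of ten from +3.9 kcal/mol to +7.8 kcal/mol: this step lies inside that span. The barrier at B3LYP-D3(BJ)/def2-SVP with the class's median added came within 2.3 kcal/mol of the barrier at ωB97M-V/def2-TZVP in eight of ten or more of these steps: allow for as much on a next step of the class. Tried on this step: 16.8 kcal/mol expected, 16.8 kcal/mol found at ωB97M-V/def2-TZVP: off by 0.0 kcal/mol, inside the allowance.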